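Question: how does the step `N#CC[N:4]=[N+:8]=[N-:2].CNC(=O)[CH:1]=[CH2:9]>>CNC(=O)[C@@H:1]1[N:2]=[N:8][N:4](CC#N)[CH2:9]1` take place, and what does it cost?

Two bonds have to be made: N4-C9 forms and N2-C1 forms. No bond is broken outright. As drawn, C9-C1 drops to a single bond, N4-N8 drops to a single bond, and the chain N4, N8, N2 gives up its formal charges as the ring closes. To name the reactants, partner A is `N#CC[N:4]=[N+:8]=[N-:2]`, which bears N2, N4 and N8, and partner B is `[CH2:9]=[CH:1]C(=O)NC`, which bears C1 and C9. In partner A a methylene group with a cyano group sits on N4, while N2 is the free end of the chain. In partner B the methylamide carbonyl group sits on C1, and C9 is the unsubstituted methylene end. The substituted nitrogen thus meets the unsubstituted carbon, and the product is a ring of five atoms.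

What is open from the drawing? How close have the two pairs of atoms come at the saddle point, how far has each new bond developed there, and where between the two ends of the path does that point lie?

The reacting atoms form a ring of five atoms at the saddle point, with the amide carbonyl group s-cis to the reacting C9-C1 double bond. In the optimised structure N2-C1 at the transition state, 2.24 Å, is longer than N4-C9, 2.04 Å. For what comes next, the charges are IAO charges and the bond orders are of Wiberg's kind, in the IAO basis, at B3LYP-D3(BJ)/def2-SVP. By that count N4-C9 has covered 42% of the way to its product bond order at the transition state, and N2-C1 has covered 32% of the way to its product bond order. The bond of the alkene is found with a bond order of 1.50 for C9-C1. As to the course of the changes, along the path the bonds change in one stage, and as to its place on the path, the saddle point is early.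

Does either partner hand electrons to the other on the way? The calculation finds a net charge of 0.01 e on partner A at the transition state.

How high is the climb, and where does the step end? For the energies, the level is B3LYP-D3(BJ)/def2-TZVP//B3LYP-D3(BJ)/def2-SVP in the gas phase and the energies are given in electronic energy, unless something else is named; a barrier is counted from the complex of the two partners. The computed climb is a 22.6 kcal/mol barrier in electronic energy above the complex of the two partners at B3LYP-D3(BJ)/def2-TZVP//B3LYP-D3(BJ)/def2-SVP in the gas phase. What does it cost to bend each partner into shape? Here the electronic distortion energy of partner A at B3LYP-D3(BJ)/def2-SVP in the gas phase, 21.2 kcal/mol, is larger than that of partner B, 7.4 kcal/mol. The step ends with a -13.9 kcal/mol reaction energy in electronic energy between the minima at the two ends of the path at B3LYP-D3(BJ)/def2-TZVP//B3LYP-D3(BJ)/def2-SVP in the gas phase. For steps much like this one the more reliable ωB97M-V/def2-TZVP puts the reaction energy about 10 kcal/mol lower than B3LYP-D3(BJ)/def2-TZVP does, which would make it about -24 kcal/mol for this step.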